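Which bonds have to be made and broken, and between which labelled atoms, in the step `CO[C:7]([CH:1]=[CH2:5])=[CH2:8].COC(=O)[C:2]#[C:9]C(F)(F)F>>COC(=O)[C:2]1=[C:9](C(F)(F)F)[CH2:8][C:7](OC)=[CH:1][CH2:5]1`? The step drawn here, read from left to right, is a Diels-Alder reaction with an alkyne as the dienophile. Turning an acyl group about its bond to the alkyne carbon can give more than one saddle point, and only one of them is given here, so its barrier is not shown to be the lowest; in a check of twelve reactions of ester and ketone alkynes (b3lyp-d3bj with def2-svp, three starts each, one group turned) two or three were found, the next about as high as the lowest on ten.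

Two new carbon-carbon bonds are made, C5-C2 and C8-C9, and none of the bonds drawn on the left is gone from the right. C2-C9, a triple bond in the alkyne, is a double bond in the product. C5-C1 drops to a single bond, and C7-C8 drops to a single bond. C1-C7 rises to a double bond.

The diene `[CH2:5]=[CH:1][C:7](=[CH2:8])OC` is a chain of four carbons, C8, C7, C1 and C5, with a double bond at each end and a single bond in the middle. C5 and C8 are its methylene ends, C1 carries one hydrogen, and C7 carries a methoxy group through its oxygen. The alkyne `COC(=O)[C:2]#[C:9]C(F)(F)F` has no hydrogen on either carbon of its triple bond: C2 bears a methyl ester group and C9 bears a trifluoromethyl group.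

The product `COC(=O)[C:2]1=[C:9](C(F)(F)F)[CH2:8][C:7](OC)=[CH:1][CH2:5]1` is one molecule, built on a six-membered ring of carbons that runs C2, C9, C8, C7, C1, C5 and back to C2. Its two ring double bonds are separated on one side by the methylene carbon C8 and on the other by the methylene carbon C5. The methylene end next to the methoxy carbon is bonded to the carbon with the trifluoromethyl group, and the other methylene end is bonded to the carbon with the ester group.

Both levels are run on one set of geometries, from B3LYP-D3(BJ)/def2-SVP; the comparison is of electronic energies in the gas phase; a reaction energy is the difference between the separate, relaxed molecules of the two sides. This step's reaction energy is -74.8 kcal/mol at B3LYP-D3(BJ)/def2-SVP and -65.5 kcal/mol at B3LYP-D3(BJ)/def2-TZVP; the shift is +9.3 kcal/mol. Within the class, over 393 counted steps, shifts run from +5.3 kcal/mol to +9.3 kcal/mol in eight cases of ten, with a median of +7.1 kcal/mol; this step is among those counted and lies at the upper end of that span. For a further step of this class, its reaction energy at B3LYP-D3(BJ)/def2-SVP plus 7.1 kcal/mol stands for the one at B3LYP-D3(BJ)/def2-TZVP, with a margin of 2.2 kcal/mol (how far that span reaches from its median); it is the shift's spread that the margin measures: how near either level comes to the true value is another matter. Applied to this step, the rule turns -74.8 kcal/mol into -67.7 kcal/mol (plus 7.1 kcal/mol); the calculation at B3LYP-D3(BJ)/def2-TZVP has -65.5 kcal/mol, 2.2 kcal/mol away, inside the margin; the rule aside, 9.3 kcal/mol separates the value at B3LYP-D3(BJ)/def2-SVP from the value at B3LYP-D3(BJ)/def2-TZVP.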